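The forecaster could see the structures, the bonds that change, the level and the medium, and it saw no number of the calculation. The reaction as drawn is `FC(F)(F)/[C:9](=[CH:6]\CCC[CH:2]=[CH2:7])[CH:8]=[CH2:5]>>FC(F)(F)[C:9]1=[CH:8][CH2:5][CH2:7][C@@H:2]2CCC[C@H:6]21`. The step drawn here, read from left to right, is an intramolecular Diels-Alder reaction. On the left, C5 and C8 share one double bond and C9 and C6 share another, and the two are joined by the single bond C9-C8. The trifluoromethyl group stands on C9. C2 and C7 make up a terminal alkene, and three methylene groups link C2 to C6. The new bonds C6-C2 and C5-C7 form in this step. C9-C8 rises to a double bond, while C6-C9, C8-C5 and C2-C7 each drop to a single bond. As drawn, the product holds a six-membered ring fused to a five-membered ring.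

From these structures the forecaster reasoned that the alkene carried no activating group. It judged that the trifluoromethyl group would pull the frontier orbitals of the diene down without polarising the pairing strongly. The forecaster concluded that the step would be essentially neutral, with a barrier in the range of unactivated ring closures. The tether would spare the approach of two separate molecules, but it should do little for the intrinsic barrier. The trans ring fusion was expected to add some cost at the tether. The forecaster reasoned that the tether would keep C6 and C2 close from the start, so C6-C2 should be the more advanced bond. The bond C5-C7 between the two terminal methylene carbons should lag and be noticeably longer. Both forming distances should stay beyond that of a normal single bond. The forecaster pictured the diene as only partly flattened toward the product geometry. The transition state should therefore be central, neither clearly early nor late.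

Energy comes first. What follows is electronic energy at PBE0-D3(BJ)/def2-TZVP on geometries from B3LYP-D3(BJ)/def2-SVP in the gas phase, with each barrier counted from the minimum at the reactant end of the path, wherever nothing else is named. On the geometries optimised at B3LYP-D3(BJ)/def2-SVP, the saddle point's and those of the minima on both sides, the barrier in electronic energy above the minimum at the reactant end of the path in the gas phase comes to 17.5 kcal/mol at B3LYP-D3(BJ)/def2-SVP, 21.5 kcal/mol at B3LYP/6-31G(d), 17.5 kcal/mol at B3LYP-D3(BJ)/6-31G(d), 22.7 kcal/mol at ωB97X-D/6-311+G(d,p) and 16.0 kcal/mol at PBE0-D3(BJ)/def2-TZVP. The blind forecast of 26.0 kcal/mol for the barrier in electronic energy above the minimum at the reactant end of the path at PBE0-D3(BJ)/def2-TZVP//B3LYP-D3(BJ)/def2-SVP in the gas phase lies 10.0 kcal/mol over the calculated value. The step as a whole comes with a reaction energy that comes to -46.6 kcal/mol in electronic energy between the minima at the two ends of the path at PBE0-D3(BJ)/def2-TZVP//B3LYP-D3(BJ)/def2-SVP in the gas phase.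

Now the geometry. The optimised structure of the transition state has C6-C2 measuring 2.22 Å at the transition state. The forecast of 2.15 Å for C6-C2 is 0.07 Å shorter than the calculated value and counts as a hit. For the two terminal carbons, the same structure has C5-C7 measuring 2.28 Å. The forecast of 2.32 Å for C5-C7 is 0.04 Å longer than the calculated value and counts as a hit. C6-C2 at the transition state, 2.22 Å, is shorter than C5-C7, 2.28 Å. The product end of the path has C6-C2 measuring 1.53 Å at the product end of the path and C5-C7 measuring 1.54 Å.

Bonding at the saddle point is the remaining question. Bond orders are Wiberg bond orders in the IAO basis and charges are IAO charges, at B3LYP-D3(BJ)/def2-SVP. The two new bonds carry a bond order of 0.35 for C6-C2 at the transition state and a bond order of 0.37 for C5-C7. Along the carbon chain of the diene stand a bond order of 1.34 for C9-C8, a bond order of 1.44 for C6-C9 and a bond order of 1.53 for C8-C5. Along the path C5-C7 and C6-C2 change together, and the structure has a synchronicity of 0.99 at the transition state. The path has a single stage. The two forming bonds have made 36% of their change in bond order on average at the transition state. The blind forecast that the transition state would be central does not hold: the saddle point is early.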